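`COC[C:8](COC)=[C:3]=O.C[C:6]#[CH:2]`

Two methoxymethyl groups sit on C8 and a methyl group sits on C6 in the reaction as drawn: `COC[C:8](COC)=[C:3]=O.C[C:6]#[CH:2]>>COC[C:8]1(COC)[C:3](=O)[C:6](C)=[CH:2]1`. The step drawn here, read from left to right, is a [2+2] cycloaddition of a ketene with an alkyne to a cyclobutenone.

What does each molecule bring? The ketene `COC[C:8](=[C:3]=O)COC` is a chain of C8, C3 and oxygen, with C8 double-bonded to C3 and C3 double-bonded to its oxygen. C3 bears nothing beyond those two neighbours. C8 carries no hydrogen. Each of its two identical groups joins it through a methylene carbon, and a methoxy oxygen stands on that methylene. The alkyne `[CH:2]#[C:6]C` is propyne: C6 and C2 share a triple bond, C6 bears the methyl group and C2 bears one hydrogen. Of the four carbons that react, C2 alone bears hydrogen.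

Which bonds change? Two bonds form: C8-C2 and C3-C6. So the ketene carbon with the two groups joins the alkyne carbon with the hydrogen, and the ketene's central carbon joins the alkyne carbon with the methyl group. C8-C3 drops to a single bond. C6-C2 drops to a double bond. The carbon-oxygen double bond stays as drawn, and no bond breaks. The methoxy groups and the methyl group take part in none of these changes.

What is new in the product `COC[C:8]1(COC)[CH:2]=[C:6](C)[C:3]1=O`? A four-membered ring of carbon atoms, closed by the two new bonds. C8 is now a ring carbon with four carbon neighbours: C3, C2 and the two methylene carbons. C3 is the ring carbonyl carbon. C6 still bears its methyl group and C2 its hydrogen, and these two carbons carry the ring's carbon-carbon double bond.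

Electronic energies in the gas phase, barriers from the separated molecules; both levels on geometries from B3LYP-D3(BJ)/def2-SVP. Between B3LYP-D3(BJ)/def2-SVP and B3LYP-D3(BJ)/def2-TZVP this step's barrier moves by +4.4 kcal/mol: from 25.9 kcal/mol to 30.3 kcal/mol. The 51 steps of its class computed alike show +2.9 kcal/mol in the median for that change, eight of ten between +2.2 kcal/mol and +3.8 kcal/mol: this step lies over the upper end of that span. The barrier at B3LYP-D3(BJ)/def2-SVP with the class's median added came within 0.9 kcal/mol of the barrier at B3LYP-D3(BJ)/def2-TZVP in eight of ten or more of these steps: allow for as much on a next step of the class. For this step the sum did not come within the allowance: 28.8 kcal/mol, 1.5 kcal/mol from its barrier at B3LYP-D3(BJ)/def2-TZVP; without the median added the miss is 4.4 kcal/mol; this step is itself among the 51 steps counted.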